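`O=[S@@:2]1[CH2:6][CH:9]=[CH:8][CH2:7][O:1]1>>O=[S:2]=[O:1].[CH2:6]=[CH:9][CH:8]=[CH2:7]`

`C[Si](C)(C)C[C:9]1=[CH:8][CH2:7][O:1][S@@:2](=O)[CH2:6]1>>C[Si](C)(C)C[C:9]([CH:8]=[CH2:7])=[CH2:6].O=[S:2]=[O:1]`

As drawn, from left to right, either reaction is a retro-hetero-Diels-Alder loss of sulfur dioxide from a sultine to a diene.

Same in both: a six-membered sultine ring running S2, O1, C7, C8, C9, C6 and back to S2, with a ring double bond between C9 and C8 and a second oxygen on S2, doubly bonded and outside the ring. Two bonds break, C6-S2 and C7-O1, and none forms. In the same step, C6-C9 rises to a double bond, C8-C7 rises to a double bond, C9-C8 drops to a single bond and O1-S2 rises to a double bond. S2 ends up with O1 and the outer oxygen as sulfur dioxide, the product common to both reactions. The four carbons C6, C9, C8 and C7 end up as a diene chain.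

The one change is the group on C9. In the hydrogen member, C9 carries a hydrogen and the diene is butadiene. In the (trimethylsilyl)methyl member, C9 carries a methylene bonded to a silicon with three methyl groups, and the diene keeps this group on C9, an inner carbon of the chain. C9 is an end of neither breaking bond. It sits next to C6, one end of C6-S2.

A barrier means, for both members, the height above the reactant at its lowest located minimum; the numbers compared are electronic energies in the gas phase; at 1.0 kcal/mol or less a gap counts as too close to call; the energies at both levels rest on the geometries optimised at B3LYP-D3(BJ)/def2-SVP.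

At M06-2X/def2-TZVP the calculation gives 26.4 kcal/mol for the hydrogen member and 24.6 kcal/mol for the (trimethylsilyl)methyl member: the two lie 1.8 kcal/mol apart, and the (trimethylsilyl)methyl member has the lower barrier.

At ωB97M-V/def2-TZVP the barrier is 26.0 kcal/mol for the hydrogen member and 23.5 kcal/mol for the (trimethylsilyl)methyl member: the (trimethylsilyl)methyl member has the lower one, by 2.5 kcal/mol.

The change from M06-2X/def2-TZVP to ωB97M-V/def2-TZVP moves the hydrogen member's barrier by -0.4 kcal/mol and the (trimethylsilyl)methyl member's by -1.1 kcal/mol; taken as the (trimethylsilyl)methyl member's barrier less the hydrogen member's, the gap is -1.8 kcal/mol at M06-2X/def2-TZVP and -2.5 kcal/mol at ωB97M-V/def2-TZVP, a move of 0.7 kcal/mol.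

Taking the counted pairs of the class together, 240 pairs of 221 reactions, a single barrier moves by a median of 0.3 kcal/mol, the gap of a pair by a median of 0.2 kcal/mol, signs left aside; eight of ten gaps keep within 0.5 kcal/mol; where the gap is called at M06-2X/def2-TZVP, in 110 pairs, the order holds at ωB97M-V/def2-TZVP in 98, turns in none and is too close to call in 12; this pair is among those counted.

When a further pair of the class is taken up, the gap at ωB97M-V/def2-TZVP is estimated as the gap at M06-2X/def2-TZVP, plus or minus 0.5 kcal/mol in eight cases of ten; against a gap's 0.2 kcal/mol, a barrier's own median move is 0.3 kcal/mol: more, but not twice as much; these numbers are on the change of level alone, not on how true either level is.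

The gap of this pair moves by 0.7 kcal/mol, which lies beyond the 0.5 kcal/mol of eight in ten; the (trimethylsilyl)methyl member has the lower barrier at M06-2X/def2-TZVP and at ωB97M-V/def2-TZVP alike: the order holds.

How often such an estimate holds was counted on some computed cases of the class; for further cases it may hold less often.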